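`O=c1o[cH:2][cH:8][cH:4][cH:9]1.C1CC1[CH:6]=[CH2:7]>>O=C1O[C@@H:2]2[CH:8]=[CH:4][C@H:9]1[C@@H:6](C1CC1)[CH2:7]2`

`O=c1o[cH:2][cH:8][cH:4][cH:9]1.c1coc([CH:6]=[CH2:7])n1>>O=C1O[C@H:2]2[CH:8]=[CH:4][C@@H:9]1[C@H:6](c1ncco1)[CH2:7]2`

Taken from left to right as drawn, the one reaction is a Diels-Alder reaction of a 2-pyrone with an alkene and so is the other.

In the cyclopropyl member and the oxazol-2-yl member alike, the left-hand side holds the pyrone, whose ring carries C2 next to the ring oxygen and C9 next to the carbonyl carbon, with C8 and C4 between them. Beside it stands an alkene with a methylene end, C7, and a substituted end, C6. The right-hand side of each reaction is a single molecule, and two bonds are new there: C9-C6 and C2-C7. A new carbon ring runs through C2, C8, C4, C9, C6 and C7, and the ring oxygen and the carbonyl carbon now span C2 and C9 as a lactone bridge. C4-C8 rises to a double bond, whereas C9-C4, C8-C2 and C6-C7 each drop to a single bond. No bond is gone outright. The one change of group lies on C6: the cyclopropyl member carries a cyclopropyl group there, and the oxazol-2-yl member an oxazol-2-yl group, joined through its ring carbon between oxygen and nitrogen. On both sides the group stands directly on C6, an atom whose bonds change: on the left-hand side C6 is an alkene carbon, and on the right-hand side it is bonded to C9 and C7 by single bonds.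

What is compared throughout is the electronic reaction energy at B3LYP-D3(BJ)/def2-SVP; in the solvent model no structure is relaxed again: reactants and products stand as optimised in the gas phase; lower means more negative or less positive, and a lower member is named only where the two differ by more than 1.0 kcal/mol; both reaction energies are defined alike: the difference between the separate, relaxed molecules of the two sides, with the left-hand side subtracted.

For the reaction energy in the gas phase the calculation returns -25.6 kcal/mol for the cyclopropyl member and -23.8 kcal/mol for the oxazol-2-yl member; the cyclopropyl member's reaction energy is the lower of the two, by 1.8 kcal/mol.

In a conductor-like polarizable continuum model of toluene the reaction energy of the cyclopropyl member is -25.1 kcal/mol and that of the oxazol-2-yl member -23.3 kcal/mol: a difference of 1.8 kcal/mol, and the cyclopropyl member lies lower.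

The oxazol-2-yl member's reaction energy less the cyclopropyl member's equals the energy of an exchange on paper, in which the oxazol-2-yl member's reaction runs forwards and the cyclopropyl member's backwards.

On going from the gas phase to the conductor-like model of toluene the reaction energy of the cyclopropyl member shifts by +0.5 kcal/mol, the one of the oxazol-2-yl member by +0.5 kcal/mol; the difference is +1.8 kcal/mol both times: unchanged to the tenth.

For 178 pairs from 125 reactions of the class, the median sizes are 0.5 kcal/mol for the shift of a reaction energy and 0.2 kcal/mol for the change of a difference; in eight pairs out of ten the change stays at 0.4 kcal/mol or less; a lower member can be named in the gas phase in 124 pairs: in the conductor-like model of toluene the same member is lower in 120, the other in none, and the call is too close in 4; this pair was itself counted.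

If the pair is a new one of this class, the difference in the gas phase is kept as the estimate in the conductor-like model of toluene, with 0.4 kcal/mol either way covering eight cases out of ten; in 120 of the 124 ranked pairs the lower member stays the same; one reaction energy alone shifts by 0.5 kcal/mol in the median, at least double the 0.2 kcal/mol of a difference; the 0.4 kcal/mol reflects how the differences scatter, not how accurate the continuum model is.

The rule holds exactly here: the difference is the same to the tenth at both settings; in the gas phase as in the conductor-like model of toluene, the lower reaction energy belongs to the cyclopropyl member.

How often such an estimate holds was counted on some computed cases of the class; for further cases it may hold less often.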